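Which bonds have to be made and broken in `NC(=O)[CH2:11]/[CH:5]=[CH:2]\[CH:1]=[CH:7]/[CH:4]=[CH2:3]>>NC(=O)\[CH:11]=[CH:5]/[CH:2]=[CH:1]\[CH:7]=[CH:4]/[CH3:3]`, and how high is the barrier of this step?

H11-C3 forms and H11-C11 breaks: these are the two bonds that appear and vanish as drawn. The step drawn here, read from left to right, is a [1,7]-sigmatropic hydrogen shift.

Start with the reactant. It holds an open chain of seven carbons, which in sequence are C11, C5, C2, C1, C7, C4 and C3. C11 is a saturated carbon. It bears H11, a second hydrogen, C5 and the carbonyl carbon of a primary amide group. At the opposite end of the chain, C3 is a methylene carbon with two hydrogens and a double bond to C4. The five carbons between the two ends, C5, C2, C1, C7 and C4, each bear one hydrogen, in the reactant and in the product alike. Those five carbons and C3 make up a conjugated triene, and the two inner double bonds of that triene are drawn Z.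

Three double bonds lie along the chain. Each of C5-C2, C1-C7 and C4-C3 drops to a single bond. Each of C11-C5, C2-C1 and C7-C4 rises to a double bond. The carbonyl carbon of the amide group, its oxygen and its nitrogen take part in none of these changes.

The product is again a conjugated triene, now running from C11 to C4, with all three double bonds drawn Z. C3 has become the carbon of a methyl group and bears the former H11. C11 now bears one hydrogen, the amide group and a double bond to C5.

Counted from the reactant at its lowest located minimum; in this class one molecule passes through the saddle point; all at B3LYP-D3(BJ)/def2-SVP, geometries and harmonic frequencies too, as an ideal gas at 298.15 K and 1 atm. A Gibbs free energy of activation adds to the electronic barrier the changes in zero-point energy, thermal enthalpy and, times minus the temperature, entropy. This reaction's barrier: 21.1 kcal/mol in electronic energy, 21.2 kcal/mol in free energy; the correction is +0.1 kcal/mol. By itself the entropy term is +3.6 kcal/mol: on one molecule's way to the saddle point, translation and nearly all rotation stay as they were. Four in five of 333 counted reactions of the class show a correction from -1.4 kcal/mol to 0.0 kcal/mol, median -0.6 kcal/mol; here it lies over that range. Taking 0.6 kcal/mol off the electronic barrier of each of these reactions gave the one in free energy to within 0.8 kcal/mol in at least four cases in five: the margin to keep. Here: 20.5 kcal/mol with the median correction, 21.2 kcal/mol by the calculation: 0.7 kcal/mol apart, inside the margin; the margin is the longer of that range's two sides from the median, so a reaction beyond the end nearer the median can still lie inside it.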